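Groups at the reacting atoms, straight from the drawing: `C/[N:3]=[CH:1]/[O:4][C:8](=O)c1ccoc1>>C[N:3]([CH:1]=[O:4])[C:8](=O)c1ccoc1`. As drawn, from left to right, this step is a Mumm rearrangement.

On the left, N3 carries a methyl group and is double-bonded to C1, a carbon with a single hydrogen. C1 also holds O4, and O4 links through to C8, the carbonyl carbon of an acyl group whose other substituent is a furan ring. That ring is five-membered, with one oxygen, and it is attached through a carbon that has no direct bond to the ring oxygen. The molecule on the left is an isoimide. The molecule on the right is an imide: N3 bears three carbon substituents, namely the methyl group, C1 and C8. C1 is a formyl carbon there, with O4 as its carbonyl oxygen. The two sides have the same atoms and no formal charge, which makes the step an isomerisation. The left side has one carbonyl group, at C8; the right side has two, at C1 and C8, both bonded to N3. N3-C8 forms and O4-C8 breaks: C8 passes from O4 to N3. C1-O4 rises to a double bond, and C1-N3 drops to a single bond.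

Reaction energies are differences between the reactant and the product, each at its lowest located minimum; both levels are run on one set of geometries, from B3LYP-D3(BJ)/def2-SVP; the energies are electronic, in the gas phase. This step's reaction energy is -17.5 kcal/mol at B3LYP/def2-SVP and -19.8 kcal/mol at B3LYP-D3(BJ)/def2-SVP, a shift of -2.3 kcal/mol. Among the 147 steps counted for this class, the median shift is -2.5 kcal/mol, with eight of ten between -3.3 kcal/mol and -1.1 kcal/mol; this step is among those counted and lies inside that span. With a further step of this class in hand, the estimate of the reaction energy at B3LYP-D3(BJ)/def2-SVP is the value at B3LYP/def2-SVP less 2.5 kcal/mol, with a margin of 1.4 kcal/mol (how far that span reaches from its median); what the margin covers is the shift's spread among the counted steps, not the error of either level. This step by the rule: -17.5 kcal/mol less 2.5 kcal/mol comes to -20.0 kcal/mol; at B3LYP-D3(BJ)/def2-SVP the calculation gives -19.8 kcal/mol; the difference, 0.2 kcal/mol, is inside the margin.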